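`O=c1o[cH:3][cH:4][cH:7][c:2]1Cl.C[C:9]#[C:1]Br>>C[C:9]1=[C:1](Br)[C@H:3]2OC(=O)[C@:2]1(Cl)[CH:7]=[CH:4]2`

`O=c1o[cH:3][cH:4][cH:7][c:2]1F.C[C:9]#[C:1]Br>>C[C:9]1=[C:1](Br)[C@@H:3]2OC(=O)[C@@:2]1(F)[CH:7]=[CH:4]2`

The pair shown is made of two reactions of a single class: from left to right as drawn, a Diels-Alder reaction of a 2-pyrone with an alkyne each time.

Both the chloro member and the fluoro member use the same alkyne, with a methyl group on C9 and a bromine on C1. Both also use the same six-membered pyrone ring, apart from one substituent. On the left-hand side of each reaction, these two molecules stand separate. In the ring, C3 bears a hydrogen and is bonded to the ring oxygen, and C2 is bonded to the carbonyl carbon. On the right-hand side stands one bicyclic molecule, with C2 and C3 as its bridgeheads. Two bonds are new there: C2-C9 forms and C3-C1 forms. No bond is gone outright, but some change as drawn. The triple bond C9-C1 is a double bond on the right-hand side. C2-C7 drops to a single bond, C4-C3 drops to a single bond, and C7-C4 rises to a double bond. The one group that differs is the halogen on C2: chlorine in the chloro member, fluorine in the fluoro member. On the left-hand side it sits on a ring carbon doubly bonded to C7. On the right-hand side it sits on the bridgehead C2, which holds the new bond to C9. On both sides, then, the halogen stands directly on an atom whose bonds change.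

Reactants and products keep the structures optimised at B3LYP-D3(BJ)/def2-SVP, at whichever level their energy is computed; what is compared throughout is the electronic reaction energy in the gas phase; a reaction energy is, for both members, the difference between the separate, relaxed molecules of the two sides, left-hand side subtracted from right-hand side; a difference of 1.0 kcal/mol or less is too close to call; above that, the lower reaction energy is the more negative or less positive one.

The chloro member's reaction energy at B3LYP-D3(BJ)/def2-SVP amounts to -40.6 kcal/mol, the fluoro member's to -42.9 kcal/mol; the fluoro member's reaction energy is the lower of the two, by 2.3 kcal/mol.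

At B3LYP-D3(BJ)/def2-TZVP the chloro member shows a reaction energy of -33.9 kcal/mol, the fluoro member one of -36.5 kcal/mol: a difference of 2.6 kcal/mol, and the fluoro member lies lower.

On paper, the fluoro member's reaction forwards and the chloro member's backwards add up to an exchange, whose energy is the fluoro member's reaction energy less the chloro member's.

The shifts from B3LYP-D3(BJ)/def2-SVP to B3LYP-D3(BJ)/def2-TZVP are +6.7 kcal/mol (the chloro member) and +6.4 kcal/mol (the fluoro member); the difference between the two changes by 0.3 kcal/mol, from -2.3 kcal/mol to -2.6 kcal/mol.

For 533 pairs from 315 reactions of the class, the median sizes are 7.0 kcal/mol for the shift of a reaction energy and 0.5 kcal/mol for the change of a difference; in eight pairs out of ten the change stays at 1.0 kcal/mol or less; 414 pairs can be ranked at B3LYP-D3(BJ)/def2-SVP, and at B3LYP-D3(BJ)/def2-TZVP the ranking is unchanged in 377, reversed in none and lost, as too close, in 37; this pair was itself counted.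

If the pair is a new one of this class, the difference at B3LYP-D3(BJ)/def2-TZVP can be put equal to the one at B3LYP-D3(BJ)/def2-SVP, a rule that is off by 1.0 kcal/mol or less eight times out of ten; in 377 of the 414 ranked pairs the lower member stays the same; one reaction energy alone shifts by 7.0 kcal/mol in the median, at least double the 0.5 kcal/mol of a difference; agreement between the two settings is counted; the accuracy of either level is a separate matter.

The rule, applied to this pair, misses by 0.3 kcal/mol, within the 1.0 kcal/mol allowed; at B3LYP-D3(BJ)/def2-SVP as at B3LYP-D3(BJ)/def2-TZVP, the lower reaction energy belongs to the fluoro member.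

How often such an estimate holds was counted on some computed cases of the class; for further cases it may hold less often.

B3LYP-D3(BJ)/def2-TZVP puts the reaction energies too high: on the same geometries ωB97M-V/def2-TZVP gives -43.3 kcal/mol for the chloro member and -45.7 kcal/mol for the fluoro member.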